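Notes to self on the oxete with the furan on it. Start at the reactant end of the path, where nothing has changed yet. The step as drawn runs `C[C@@H:9]1[CH:6]=[C:8](c2ccoc2)[O:2]1>>C/[CH:9]=[CH:6]/[C:8](c1ccoc1)=[O:2]`. The step drawn here, read from left to right, is a four-electron ring opening of a 2H-oxete.

The reactant, `C[C@@H:9]1[CH:6]=[C:8](c2ccoc2)[O:2]1`, is a four-membered ring. Walk round it: O2 to C8, C8 to C6, C6 to C9, C9 back to O2. The ring's double bond joins C8 and C6, so O2 is an enol-type oxygen on C8 and an ordinary ether oxygen on C9. Now the substituents. C9 is the saturated ring carbon, a stereocentre as drawn, and it holds a methyl group and one hydrogen. C6 holds one hydrogen and has only its two ring neighbours besides. C8 holds no hydrogen; its substituent is a furan ring, attached through a ring carbon that is not adjacent to the furan oxygen. So the two carbons on O2 differ: C8 bears the furan, C9 bears the methyl group.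

The product, `C/[CH:9]=[CH:6]/[C:8](=[O:2])c1ccoc1`, is open-chain at these atoms. It is an enone: O2 is now the carbonyl oxygen on C8, the furan ring stays on C8, and C6 and C9 share a double bond, drawn trans, with the methyl group on C9. Both structures are neutral as drawn, and they are isomers.

Now the bookkeeping, left to right. O2-C9 breaks. That is the one bond lost outright, and no new link forms between atoms that were apart. The other three bonds keep their atoms and change order: O2-C8 rises to a double bond, C6-C9 rises to a double bond, C8-C6 drops to a single bond. No hydrogen moves. The four ring atoms end up as a chain, O2, C8, C6, C9, and C9 stops being a stereocentre. The furan ring and the methyl group are carried along, with the same connections on both sides.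

Energies are electronic, at B3LYP-D3(BJ)/def2-SVP in the gas phase, counted from the minimum at the reactant end of the path; how far a bond has come means the share made of its change in Wiberg bond order between the path's two ends. 22.7 kcal/mol up to the saddle point, -27.7 kcal/mol from end to end of the path. The saddle point in numbers: O2-C9 1.96 Å (bond order 0.52). At the saddle point the breaking bond has come 45% of its way; its class, 216 steps computed alike, has a median of 48%, with eight of ten from 45% to 57%: this step lies at the lower edge of that span, within a point of its end. Up to a reaction energy of -27.6 kcal/mol, their median, these steps make up the more downhill half, with saddle points at a median of 48%; the other half at 50%: 2 points apart, the more downhill half the less far along, but step by step the tie is weak (a correlation of +0.23 between reaction energy and progress; under +0.50): in this class the two halves do not part clearly; this step is of the more downhill half. Its class beside two others computed alike, in the order of their median reaction energies; each gives that median and the median of how far the bonds have come at the saddle points: 382 steps of the kind a 1,3-dipolar cycloaddition of a nitrile sulfide to an alkyne: -75.1 kcal/mol, 18%; this step's own class, 216 steps: -27.6 kcal/mol, 48%; 60 steps of the kind a four-centre elimination of a hydrogen halide: +14.1 kcal/mol, 50%. A next step of this step's class has 9 points to allow for around the class's median: eight of ten or more of its steps keep within that.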